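On first sight of the structures, the forecaster reasoned that the ring should supply four carbons and the triple bond two.

Before that thought can be tested, what exactly is drawn has to be settled. The step is `O=c1o[cH:8][cH:1][cH:3][cH:6]1.CO[C:5]#[C:9]C>>CO[C:5]1=[C:9](C)[C@H:6]2C(=O)O[C@@H:8]1[CH:1]=[CH:3]2`. The step drawn here, read from left to right, is a Diels-Alder reaction of a 2-pyrone with an alkyne. Partner A is `O=c1[cH:6][cH:3][cH:1][cH:8]o1`, which bears C1, C3, C6 and C8, and partner B is `C[C:9]#[C:5]OC`, which bears C5 and C9. What can be read off the drawing alone? In partner A the ring oxygen links C8 to the carbonyl carbon, and that carbonyl carbon is bonded to C6. The chain of ring carbons runs C8, C1, C3, C6. In partner B, C5 bears the methoxy group and C9 bears the methyl group. Two bonds form, C6-C9 and C8-C5, so the methoxy-bearing carbon ends up bonded to the ring carbon that carries the ring oxygen.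

What would someone with only these drawings make of them? The forecaster judged partner A to be electron-poor because its conjugated system ends in the lactone carbonyl. It reasoned that partner B should be electron-rich because the methoxy group pushes electron density onto C9. The forecaster concluded that the best orbital match would join C9 to C8. The forecaster reasoned that the drawn pairing of C9 with C6 and C5 with C8 would be the mismatched one, and that part of the polarization would be wasted. A further cost was expected from the alkyne, which would have to bend. The ring should also have to give up part of its delocalization. Uniting two molecules should add an entropic penalty of its own. The forecaster judged that these costs would set the height of the barrier. With the polarization partly wasted, the forecaster expected only a moderate difference between the two new bonds. It expected C6-C9 to be somewhat ahead of C8-C5, with the bond to C9 the shorter of the two. The forecaster concluded that both lengths would belong to a central transition state, midway between the reactants and the product.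

Each of these claims needs a number, and each number needs a stated footing. Barriers are counted from the separated molecules; unless something else is named they are given in free energy (harmonic, 1 M), in the gas phase, at ωB97M-V/def2-TZVP//B3LYP-D3(BJ)/def2-SVP.

What does the whole step come to in energy? The calculation assigns it a -27.1 kcal/mol reaction energy in free energy (harmonic, 1 M) between the separate, relaxed molecules of the two sides at ωB97M-V/def2-TZVP//B3LYP-D3(BJ)/def2-SVP in the gas phase. Then how high is the top of the path? The climb comes out as a barrier in free energy (harmonic, 1 M) above the separated molecules at ωB97M-V/def2-TZVP//B3LYP-D3(BJ)/def2-SVP in the gas phase that comes to 35.1 kcal/mol. The blind forecast of 32.0 kcal/mol for the barrier in free energy (harmonic, 1 M) above the separated molecules at ωB97M-V/def2-TZVP//B3LYP-D3(BJ)/def2-SVP in the gas phase lies 3.1 kcal/mol under the calculated value.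

Is that top a true saddle point? The optimised structure has a single imaginary frequency of 508i cm-1. What of the bond from C6 to C9? The geometry gives C6-C9 at 2.50 Å at the transition state. The forecast of 2.20 Å for C6-C9 is 0.30 Å shorter than the calculated value. And the bond from C8 to C5? The same geometry has C8-C5 at 2.04 Å. The forecast of 2.35 Å for C8-C5 is 0.31 Å longer than the calculated value. For scale, the calculation has C6-C9 at 1.55 Å at the product end of the path and C8-C5 at 1.52 Å.

Distance is one measure, and the sharing of electrons is another. For what comes next, by bond order is meant the Wiberg bond order in the IAO basis, by charge the IAO charge, at B3LYP-D3(BJ)/def2-SVP. The ring carbons have their own bonds to watch: the saddle point carries a bond order of 1.43 for C3-C1 at the transition state, a bond order of 1.45 for C6-C3 and a bond order of 1.34 for C1-C8. Partner B has one to watch as well, with a bond order of 2.27 for C9-C5. The two new bonds come next, with a bond order of 0.23 for C6-C9 and a bond order of 0.40 for C8-C5. How is the motion across the saddle point shared out? C6-C9 makes up 22% of the stretching of the two forming bonds in the imaginary mode, and C8-C5 makes up 78% of the stretching of the two forming bonds in the imaginary mode. How far has each new bond come? C6-C9 stands at 24% of its change in bond order at the transition state, and C8-C5 stands at 41% of its change in bond order. The forecast that C6-C9 would be ahead and the shorter of the two does not hold: C8-C5 is further along and shorter. On average the two forming bonds stand at 33% of their change in bond order. The blind forecast that the transition state would be central does not hold: the transition state is early.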